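`CS[C:8](=[S:6])[O:4][C@H:9](C(=O)C(F)(F)F)[CH3:7]`

A trifluoroacetyl group sits on C9 and a methylsulfanyl group on C8 in the step `CS[C:8](=[S:6])[O:4][C@H:9](C(=O)C(F)(F)F)[CH3:7]>>CS[C:8]([SH:6])=[O:4].O=C(C(F)(F)F)[CH:9]=[CH2:7]`.

As drawn, from left to right, this step is a Chugaev elimination.

The reactant side is one molecule, `CS[C:8](=[S:6])[O:4][C@@H:9]([CH3:7])C(=O)C(F)(F)F`, in which O4 bridges C9 and C8, and S6 is the thiocarbonyl sulfur on C8. C9 is drawn as a stereocentre, and the methyl carbon C7 stands beside it, with H7 as one of its hydrogens. The product side is two molecules. One is `CS[C:8](=[O:4])[SH:6]`, with O4 as a carbonyl oxygen on C8 and S6 as a thiol sulfur bearing the former H7. The other is `[CH2:7]=[CH:9]C(=O)C(F)(F)F`, a trifluoromethyl ketone with a vinyl group, and C9 is an alkene carbon there, with no stereocentre left. The one new bond is H7-S6, and H7-C7 and C9-O4 are gone. C7-C9 rises to a double bond, O4-C8 rises to a double bond, and C8-S6 drops to a single bond. At the transition state H7, S6, C8, O4, C9 and C7 form a ring of six atoms. Its shape is s-cis: the oxygen of the carbonyl group on C9 lies on the same side of its bond to C9 as the forming double bond C7-C9.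

The geometries, the harmonic frequencies and the energies all come from one level, B3LYP-D3(BJ)/def2-SVP in the gas phase; throughout this class one molecule becomes two; both reaction energies are taken between the separate, relaxed molecules of the two sides, the reactant side's energy being taken off the product side's. The correction of this step is -4.4 kcal/mol: its reaction energy is 13.6 kcal/mol in electronic energy and 9.2 kcal/mol with zero-point energy. Zero-point energy is what vibrations hold even at absolute zero; one molecule ends as two, so some vibrations have turned into free motion, and the product side holds less zero-point energy. Taking every class together, over 8,144 computed steps in which one molecule becomes two, none larger than 24 non-hydrogen atoms, the correction has a median of -3.8 kcal/mol, and four in five lie between -5.0 kcal/mol and -2.4 kcal/mol; where no class is known, take 3.8 kcal/mol off the electronic reaction energy and keep a margin of 1.4 kcal/mol. Narrowed to this class (152 counted steps) the median correction is -5.0 kcal/mol and four in five fall between -5.5 kcal/mol and -4.5 kcal/mol; the step told here stands over that range. With the class known, take 5.0 kcal/mol off a further step's electronic reaction energy to get the one with zero-point energy, with a margin of 0.5 kcal/mol (how far that range reaches from its median); it is the correction's spread that the margin measures: how accurate the reaction energy is at this level is another matter. On this step the coarser rule gives 9.8 kcal/mol against 9.2 kcal/mol computed: 0.6 kcal/mol apart, inside the coarser rule's margin of 1.4 kcal/mol. By the class's rule the estimate is 13.6 kcal/mol less 5.0 kcal/mol, or 8.6 kcal/mol: a gap of 0.6 kcal/mol to the computed 9.2 kcal/mol, outside that rule's margin of 0.5 kcal/mol; here the two rules come equally near.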